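`C[C:3]#[N+:9][N-:7]c1ccccc1.CO[C:1]#[C:4]C`

Which bonds have to be made and which broken among C3, N9, N7, C1 and C4? Start from the reaction as drawn: `C[C:3]#[N+:9][N-:7]c1ccccc1.CO[C:1]#[C:4]C>>CO[c:1]1[c:3](C)[n:9][n:7](-c2ccccc2)[c:4]1C`. The step drawn here, read from left to right, is a 1,3-dipolar cycloaddition of a nitrile imine to an alkyne. What is the nitrile imine made of? You have a chain of three atoms, C3, N9 and N7. C3 carries a methyl group and is triple-bonded to N9, which has the formal positive charge. N9 is singly bonded to N7, which has the formal negative charge and carries a phenyl group. And the alkyne? C1 and C4 are joined by a triple bond; C1 carries a methoxy group and C4 carries a methyl group. Now, what has to be made? C3-C1 forms at one end of the chain, and N7-C4 forms at the other. Does anything have to be broken? You will find no bond drawn as lost outright. Instead, the triple bond C3-N9 drops to a double bond, and the triple bond C1-C4 drops to a double bond. What do you have at the end? You have a pyrazole, `CO[c:1]1[c:3](C)[n:9][n:7](-c2ccccc2)[c:4]1C`, a five-membered ring closed by the two new bonds. In it, C1 is bonded to C3, C4 is bonded to N7, and the formal charges are gone.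

Electronic energies in the gas phase, barriers from the complex of the two partners; both levels on geometries from B3LYP-D3(BJ)/def2-SVP. Between B3LYP-D3(BJ)/def2-SVP and ωB97M-V/def2-TZVP this step's barrier moves by +1.8 kcal/mol: from 12.9 kcal/mol to 14.7 kcal/mol. For that change the class's median is +1.7 kcal/mol over 121 steps computed alike; eight of ten lie between +0.7 kcal/mol and +2.5 kcal/mol; this step lies inside that span. On a next step computed alike the B3LYP-D3(BJ)/def2-SVP barrier and the class's median together estimate the barrier that ωB97M-V/def2-TZVP would give, allowance 1.0 kcal/mol: for eight of ten or more of the counted steps the allowance was enough. With nothing added this step's barriers at B3LYP-D3(BJ)/def2-SVP and at ωB97M-V/def2-TZVP lie 1.8 kcal/mol apart; with the median added the sum reads 14.6 kcal/mol and misses by 0.1 kcal/mol: within the allowance. This step belongs to the 121 steps counted.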